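What the forecaster could see: the structures, the bonds that change, the level, the medium and what was being asked. What it could not see: any number of the calculation. My notes start from the same place, with the step as drawn: `CC(=O)[CH:4]=[N+:3]=[N-:7].C[C:6]#[C:1]CO>>CC(=O)[C@@H:4]1[N:3]=[N:7][C:6](C)=[C:1]1CO`.

The step drawn here, read from left to right, is a 1,3-dipolar cycloaddition of a diazo compound to an alkyne.

Partner A is `CC(=O)[CH:4]=[N+:3]=[N-:7]`, which bears N3, C4 and N7, and partner B is `C[C:6]#[C:1]CO`, which bears C1 and C6.

Reading the drawing: C4 carries the acetyl group and one hydrogen, and N3 links it to the terminal N7. On the alkyne, C1 bears the hydroxymethyl group and C6 bears the methyl group. C4-C1 and N7-C6 are the new bonds, so a five-membered ring closes. C4-N3 drops to a single bond, and the triple bond between C1 and C6 ends up double in the product.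

Now the forecast. The forecaster reasoned that both new bonds would form in one transition state. It thought of C4 as the nucleophilic end of the dipole and of N7 as the electrophilic end. It reasoned that the carbon end would interact most strongly with the alkyne, so the carbon-carbon distance should be the shorter of the two at the transition state. The forecaster expected a central transition state. The forecaster argued that the acetyl group would withdraw electron density from the dipole and slow the addition. It judged that the methyl and hydroxymethyl groups would give the alkyne no strong complementary polarization. It assumed a loosely bound complex, and it guessed a barrier counted from that complex.

Now the calculation. The path runs in one stage. On shape: the reacting atoms form a ring of five atoms at the transition state, and the acetyl group is s-trans, with its oxygen on the side of its bond to C4 away from the double bond C4-N3.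

How far apart are the reacting ends at the saddle point? The optimised structure has C4-C1 at 2.23 Å at the transition state. The forecast of 2.25 Å for C4-C1 was 0.02 Å too long, which counts as a hit. The other forming bond appears with N7-C6 at 2.24 Å. The forecast of 2.45 Å for N7-C6 was 0.21 Å too long. For scale, the path ends with C4-C1 at 1.50 Å at the product end of the path and N7-C6 at 1.43 Å.

Next, how far have the bonds come? The charges are IAO charges and the bond orders are of Wiberg's kind, in the IAO basis, at B3LYP-D3(BJ)/def2-SVP. The saddle point carries a C4-C1 bond order of 0.29 at the transition state and an N7-C6 bond order of 0.29. In the old framework of the two partners, the same structure has a C4-N3 bond order of 1.24, a C1-C6 bond order of 2.46 and an N3-N7 bond order of 2.28. Put as progress, C4-C1 stands at 29% of its change in bond order, and N7-C6 stands at 26% of its change in bond order. On average the two forming bonds stand at 28% of their change in bond order. The blind forecast that the transition state would be central does not hold: the transition state is early. Between the partners, partner A has given up 0.05 e of charge at the transition state, and partner B has taken up 0.05 e of charge at the transition state.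

What remains is what it costs to get there. Here the level is ωB97M-V/def2-TZVP//B3LYP-D3(BJ)/def2-SVP in the gas phase, energies are told in free energy (low modes after Grimme, 1 atm) and a barrier is measured from the complex of the two partners, save where something else is named. Bending the partners into shape comes first in my notes. The electronic distortion energy of partner B at B3LYP-D3(BJ)/def2-SVP in the gas phase, 12.9 kcal/mol, is smaller than that of partner A, 23.0 kcal/mol. Against that cost stands an electronic interaction energy of -26.7 kcal/mol between the two distorted partners at the transition state at B3LYP-D3(BJ)/def2-SVP in the gas phase. The overall balance of the step is a -37.8 kcal/mol reaction energy in free energy (low modes after Grimme, 1 atm) between the minima at the two ends of the path at ωB97M-V/def2-TZVP//B3LYP-D3(BJ)/def2-SVP in the gas phase. For the climb, one figure to keep on file is a barrier that comes to 9.1 kcal/mol in electronic energy above the separated molecules at B3LYP-D3(BJ)/def2-SVP in the gas phase. The main figure for the climb is a barrier that comes to 26.9 kcal/mol in free energy (low modes after Grimme, 1 atm) above the complex of the two partners at ωB97M-V/def2-TZVP//B3LYP-D3(BJ)/def2-SVP in the gas phase. The blind forecast of 27.5 kcal/mol for the barrier in free energy (low modes after Grimme, 1 atm) above the complex of the two partners at ωB97M-V/def2-TZVP//B3LYP-D3(BJ)/def2-SVP in the gas phase was 0.6 kcal/mol too high, which counts as a hit.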